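`C[C:2]#[N+:4][O-:3].O=C1C=CC(=O)[CH:6]=[C:9]1F>>C[C:2]1=[N:4][O:3][C@H:6]2C(=O)C=CC(=O)[C@@:9]12F`

`C[C:2]#[N+:4][O-:3].O=C1C=CC(=O)[CH:6]=[C:9]1Cl>>C[C:2]1=[N:4][O:3][C@H:6]2C(=O)C=CC(=O)[C@@:9]12Cl`

As drawn, from left to right, either reaction is a 1,3-dipolar cycloaddition of a nitrile oxide to an alkene.

Same dipole in the fluoro member and the chloro member: acetonitrile oxide, a methyl group on C2, C2 triple-bonded to N4, and N4 bonded to O3, with a formal plus on N4 and a formal minus on O3. Same skeleton in the other partner too: a benzoquinone, meaning a six-membered carbon ring with two ketone groups opposite each other and two ring double bonds. The double bond that reacts is C9-C6.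

The bond changes are also shared. Two bonds form, C2-C9 and O3-C6. No bonded pair of atoms comes apart as drawn. C9-C6 drops to a single bond, C2-N4 goes from triple to double, and the formal charges are gone. The other ring double bond and both ketone groups stay as drawn.

The one group that is changed is the halogen on C9: fluorine in the fluoro member, chlorine in the chloro member. It sits directly on a reacting atom, the one that gains the bond to C2. C6, the other alkene atom, carries a hydrogen.

Each product has a new five-membered ring of C2, N4, O3, C6 and C9, fused to the six-membered ring along C9-C6. There C9 holds its halogen and is bonded to C2, C6 and a ketone carbon.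

A gap is called only where it is larger than 1.0 kcal/mol; both levels are asked on one set of geometries, optimised at B3LYP-D3(BJ)/def2-SVP; all barriers here are electronic energies in the gas phase; the zero of both barriers is the separated molecules.

At M06-2X/def2-TZVP, the fluoro member has a barrier of 15.8 kcal/mol and the chloro member one of 14.2 kcal/mol: the chloro member has the lower one, by 1.6 kcal/mol.

At ωB97M-V/def2-TZVP the calculation gives 12.1 kcal/mol for the fluoro member and 10.4 kcal/mol for the chloro member; the gap is 1.7 kcal/mol, and the lower barrier is the chloro member's.

Going from M06-2X/def2-TZVP to ωB97M-V/def2-TZVP, the barrier of the fluoro member moves by -3.7 kcal/mol, that of the chloro member by -3.8 kcal/mol: the gap (the chloro member's barrier less the fluoro member's) goes from -1.6 kcal/mol to -1.7 kcal/mol and so moves by 0.1 kcal/mol.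

With 865 pairs of 961 reactions of this class counted, 3.1 kcal/mol is the median size of a barrier's move and 0.2 kcal/mol that of a gap's; eight of ten gaps move by 0.6 kcal/mol or less; of the 479 pairs whose gap is called at M06-2X/def2-TZVP, the order is kept at ωB97M-V/def2-TZVP by 462, turned round by none and too close to call for 17; the count holds this pair too.

When a further pair of the class is taken up, the gap at M06-2X/def2-TZVP carries over to ωB97M-V/def2-TZVP as it is, within 0.6 kcal/mol in eight cases of ten; against a gap's 0.2 kcal/mol, a barrier's own median move is 3.1 kcal/mol: twice as much or more; what is counted is how the change of level carries through a pair, not the error of either level.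

Worked on this pair: a move of 0.1 kcal/mol, within the 0.6 kcal/mol that eight of ten keep; the pair's order holds: the chloro member has the lower barrier at M06-2X/def2-TZVP and at ωB97M-V/def2-TZVP.

How often such an estimate holds was counted on some computed cases of the class; for further cases it may hold less often.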